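`CCCCC[C@H](C(=O)O)[C@H](C(=O)O)[OH:2].CN(C)c1cc[n+:4]([C:6](C)=O)cc1.CC(=O)[O-:1]`

The question: what does the step below look like at its transition state, and how high is its barrier? At that transition state, how long is C6-N4, and how long are the bonds from H2 to O2 and to O1?

The reaction as drawn is `CCCCC[C@H](C(=O)O)[C@H](C(=O)O)[OH:2].CN(C)c1cc[n+:4]([C:6](C)=O)cc1.CC(=O)[O-:1]>>CCCCC[C@H](C(=O)O)[C@H](C(=O)O)[O:2][C:6](C)=O.CC(=O)[OH:1].CN(C)c1cc[n:4]cc1`.

As drawn, the step is an acyl transfer from an acyl pyridinium ion to an alcohol, with a carboxylate taking the proton.

In the substrate, O2 is the hydroxyl oxygen and carries H2. The carbon bearing O2 also bears a carboxylic acid group, and the neighbouring carbon bears a second carboxylic acid group and a pentyl chain. In the acetyl dimethylaminopyridinium, C6 is the acetyl carbonyl carbon, bonded to the ring nitrogen N4, which carries the formal positive charge. The dimethylamino group stands on the ring carbon opposite N4. The acetate carries the formal negative charge, and O1 is one of its oxygens.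

O2-C6 forms and H2-O1 forms; C6-N4 breaks and O2-H2 breaks. In the products, O2 carries the acetyl group, O1 carries the former H2, and N4 is a neutral ring nitrogen.

What are the two breaking bonds like in the reactants? The computed reactants have a C6-N4 distance of 1.48 Å at the start of the path and an O2-H2 distance of 1.01 Å at the path's reactant end. And at the transition state? The optimised structure there has lengths of 2.13 Å for O2-C6 and 1.18 Å for H2-O1 and 1.52 Å for C6-N4 and 1.24 Å for O2-H2 at the saddle.

GFN2-xTB gave the bond orders, of Wiberg's kind. What are the values for the two bonds at C6, and for the two bonds at H2? Around C6, the transition state has a bond order of 0.21 for O2-C6 at the transition state and a bond order of 0.85 for C6-N4. Around H2, it has a bond order of 0.47 for H2-O1 and a bond order of 0.35 for O2-H2. In the products, the two new bonds appear with O2-C6 of length 1.37 Å at the product end of the path and an H2-O1 distance of 0.98 Å at the product end.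

How large is the barrier, and what is the reaction energy? For these two answers, barriers count from the minimum on the reactant side, as gas-phase electronic energy; at the reactant end the molecules form one complex. The neural network potential OrbMol v2 gave both geometries and energies. The potential approximates ωB97M-V/def2-TZVPD. The electronic energies were corrected by a small network trained on similar steps at the potential's target DFT level. The computation gives a 4.2 kcal/mol barrier. The step comes out with an energy of reaction of -18.8 kcal/mol between the path's two minima, with the products together as one complex. One arrangement and conformer of the partners was followed, and a lower one may exist. Electronic energies hold no zero-point energy, and a hydrogen moves in this step. The path ends with the pyridine off the carbon, and a shallow adduct in between cannot be ruled out at the reference level.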